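`c1ccc(OC[C@:2]2([Cl:8])[N:4]=[N:6]2)cc1`

The question is what happens to the barrier for nitrogen loss from a chlorinated three-membered ring when the trifluoromethoxy group on its side arm is replaced by a phenoxy group.

Both reactions share one core. C2 sits in a three-membered ring with N4 and N6, carries Cl8, and bears a methylene arm that ends in an oxygen. The phenoxy member is drawn as `c1ccc(OC[C@:2]2([Cl:8])[N:4]=[N:6]2)cc1>>c1ccc(OC[C:2][Cl:8])cc1.[N:4]#[N:6]`, and the trifluoromethoxy member starts from `FC(F)(F)OC[C:2]1([Cl:8])[N:4]=[N:6]1`. In each, C2-N4 and C2-N6 break and the two nitrogens leave as `N#N`. What remains is `Cl[C]COc1ccccc1` in the phenoxy reaction and `FC(F)(F)OC[C]Cl` in the trifluoromethoxy reaction.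

The one change lies at a distance from the reacting atoms. The oxygen of the arm bears a phenyl ring in one reaction and a trifluoromethyl group in the other. That oxygen is bonded to the methylene carbon, and the methylene carbon to C2. The varied group is therefore attached to no atom that gains or loses a bond, and to no neighbour of one.

Four things are open. Does a group at that distance reach the barrier at all? Does it alter how far C2-N4 and C2-N6 have come at the transition state? Does it alter the charge on the ring nitrogens? And where does the step end in each member?

For the energies, unless something else is named, an energy here is an electronic energy at ωB97M-V/def2-TZVP on geometries from B3LYP-D3(BJ)/def2-SVP in the gas phase, and a barrier is counted from the reactant at its lowest located minimum. In the calculation, from the trifluoromethoxy member to the phenoxy member the barrier in electronic energy above the reactant at its lowest located minimum at ωB97M-V/def2-TZVP//B3LYP-D3(BJ)/def2-SVP in the gas phase goes up by 1.9 kcal/mol, from 31.4 kcal/mol to 33.3 kcal/mol. Beside this stands a second pair of barriers: the barrier in electronic energy above the reactant at its lowest located minimum at B3LYP-D3(BJ)/def2-SVP in the gas phase for the trifluoromethoxy member, 31.8 kcal/mol, is lower than that for the phenoxy member, 33.5 kcal/mol.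

Now the transition states, where by bond order is meant the Wiberg bond order in the IAO basis, by charge the IAO charge, at B3LYP-D3(BJ)/def2-SVP. The two breaking bonds share C2, and they are the first place to look. The two members are about the same in the mean share of their change in bond order that the two breaking bonds have made, the charge on C2 and the synchronicity, all at the transition state. On the position of the saddle point along the path, the transition state is central in both members.

At the end of the step, with the nitrogen molecule gone, the reaction energy in electronic energy between the separate, relaxed molecules of the two sides at ωB97M-V/def2-TZVP//B3LYP-D3(BJ)/def2-SVP in the gas phase for the trifluoromethoxy member, 5.5 kcal/mol, and that for the phenoxy member, 5.5 kcal/mol, are about the same.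

That leaves N4 and N6, each bonded to C2 and to the other nitrogen in the drawn ring. Taking N6 to begin with, the charge on N6 at the transition state of the phenoxy member, -0.04 e, is more negative than that at the transition state of the trifluoromethoxy member, 0.02 e. Its ring neighbour comes next, and here the charge on N4 at the transition state of the trifluoromethoxy member, -0.03 e, is more negative than that at the transition state of the phenoxy member, 0.02 e.

Does the charge on N4 go along with the barrier here?

In this pair the lower barrier in electronic energy above the reactant at its lowest located minimum at ωB97M-V/def2-TZVP//B3LYP-D3(BJ)/def2-SVP in the gas phase goes with the more negative charge on N4 at the transition state.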